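Let us look at what is on the board: `C1CC1[N+:3](=[CH2:8])[O-:7].CC(C)OC[C:2]#[CH:1]>>CC(C)OC[C:2]1=[CH:1][CH2:8][N:3](C2CC2)[O:7]1`. In the molecule on the left, N3 bears the cyclopropyl ring and the formal positive charge, O7 carries the formal negative charge, and C8 is a methylene end. In the molecule on the right, C1 is the terminal alkyne carbon with its one hydrogen, while C2 bears a methylene group that leads through an ether oxygen to an isopropyl group. The step drawn here, read from left to right, is a 1,3-dipolar cycloaddition of a nitrone to an alkyne. Two bonds form, C8-C1 and O7-C2, while C1-C2 drops from a triple to a double bond and C8-N3 drops to a single bond. The product holds a five-membered ring of C2, C1, C8, N3 and O7.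

How high is the saddle point on the way there? Which kind of energy do we quote, and from which zero? Let us take these questions in turn.

We begin with a convention: here the level is ωB97M-V/def2-TZVP//B3LYP-D3(BJ)/def2-SVP in the gas phase, energies are told in electronic energy and a barrier is measured from the separated molecules, save where something else is named. With that, the calculation gives a 12.3 kcal/mol barrier above the separated molecules, in electronic energy at ωB97M-V/def2-TZVP//B3LYP-D3(BJ)/def2-SVP in the gas phase.

Now we walk through the kinds of energy, one at a time. With zero-point energy we have a 13.3 kcal/mol barrier above the separated molecules, in electronic energy with zero-point energy at ωB97M-V/def2-TZVP//B3LYP-D3(BJ)/def2-SVP in the gas phase. Enthalpy comes next, with a 12.9 kcal/mol barrier above the separated molecules, in enthalpy at ωB97M-V/def2-TZVP//B3LYP-D3(BJ)/def2-SVP in the gas phase. Then free energy enters, and the saddle point stands at a 25.6 kcal/mol barrier above the separated molecules, in free energy (harmonic, 1 atm) at ωB97M-V/def2-TZVP//B3LYP-D3(BJ)/def2-SVP in the gas phase. A change of standard state brings a 23.7 kcal/mol barrier above the separated molecules, in free energy (harmonic, 1 M) at ωB97M-V/def2-TZVP//B3LYP-D3(BJ)/def2-SVP in the gas phase.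

One more treatment remains, the one for the soft vibrations. The treatment after Grimme gives each vibration an entropy between that of a harmonic oscillator and that of a free rotor, the softer the vibration the closer to the rotor, while zero-point energy and enthalpy stay harmonic. Under it we find a 26.7 kcal/mol barrier above the separated molecules, in free energy (low modes after Grimme, 1 atm) at ωB97M-V/def2-TZVP//B3LYP-D3(BJ)/def2-SVP in the gas phase. The other standard state brings a 24.8 kcal/mol barrier above the separated molecules, in free energy (low modes after Grimme, 1 M) at ωB97M-V/def2-TZVP//B3LYP-D3(BJ)/def2-SVP in the gas phase.

From where do we count? Two partners can start apart, or they can start from the complex that they form. That second zero yields a 17.4 kcal/mol barrier above the complex of the two partners, in electronic energy at ωB97M-V/def2-TZVP//B3LYP-D3(BJ)/def2-SVP in the gas phase. Beside it stands a 20.5 kcal/mol barrier above the complex of the two partners, in free energy (harmonic, 1 atm) at ωB97M-V/def2-TZVP//B3LYP-D3(BJ)/def2-SVP in the gas phase.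

How far apart do the two zeros lie? Counted from the complex of the two partners the barrier in electronic energy at B3LYP-D3(BJ)/def2-SVP in the gas phase is 7.4 kcal/mol higher than counted from the separated molecules. One caution: in a basis of this size each partner borrows the other's basis functions once the two are close, which lowers the complex and the transition state by a few kcal/mol against the separated molecules (basis-set superposition).

Where does the step lead? The calculation arrives at a reaction energy that comes to -44.3 kcal/mol between the minima at the two ends of the path, in electronic energy at ωB97M-V/def2-TZVP//B3LYP-D3(BJ)/def2-SVP in the gas phase. We also have a reaction energy that comes to -41.4 kcal/mol between the minima at the two ends of the path, in electronic energy at B3LYP-D3(BJ)/def2-SVP in the gas phase.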